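`C[C:5]#[N+:7][CH2-:2].C/[CH:6]=[CH:8]\CC#N>>C[C:5]1=[N:7][CH2:2][C@@H:8](CC#N)[C@H:6]1C`

`C[C:5]#[N+:7][CH2-:2].C/[CH:6]=[CH:8]\C(F)(F)F>>C[C:5]1=[N:7][CH2:2][C@H:8](C(F)(F)F)[C@@H:6]1C`

As drawn, from left to right, either reaction is a 1,3-dipolar cycloaddition of a nitrile ylide to an alkene.

What stays the same in both reactions is the ylide and the way it joins the alkene. The ylide is a chain of three heavy atoms, C2, N7 and C5: C2 is a methylene end with a formal negative charge, N7 carries the formal positive charge, and C5 bears a methyl group. Each alkene has a double bond between C6 and C8, and C6 also bears a methyl group. Two new bonds form, C5-C6 and C2-C8, and no bond breaks as drawn. C6-C8 drops to a single bond, and the carbon-nitrogen triple bond of the ylide appears as a double bond in the product.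

The one group that changes stands on C8. In the cyanomethyl member it is a cyanomethyl group, a methylene carrying a cyano group; in the trifluoromethyl member it is a trifluoromethyl group, three fluorines on one carbon. In both members, this group sits directly on an atom that gains a new bond. Each product is a five-membered ring of C5, N7, C2, C8 and C6, with a methyl group on C5, a methyl group on C6 and the changed group on C8. The carbon-nitrogen double bond stays in the ring at C5, and C6 and C8 are stereocentres.

The kind of energy and the medium stay the same throughout: electronic energy, in the gas phase; a gap is called only where it is larger than 1.0 kcal/mol; both members' barriers are counted from the separated molecules; the energies at both levels rest on the geometries optimised at B3LYP-D3(BJ)/def2-SVP.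

The cyanomethyl member's barrier stands at 4.9 kcal/mol and the trifluoromethyl member's at 2.0 kcal/mol at M06-2X/def2-TZVP; the trifluoromethyl member's is the lower by 2.9 kcal/mol.

At ωB97M-V/def2-TZVP the calculation gives 5.2 kcal/mol for the cyanomethyl member and 2.1 kcal/mol for the trifluoromethyl member: the two lie 3.1 kcal/mol apart, and the trifluoromethyl member has the lower barrier.

The change from M06-2X/def2-TZVP to ωB97M-V/def2-TZVP moves the cyanomethyl member's barrier by +0.3 kcal/mol and the trifluoromethyl member's by +0.1 kcal/mol; the gap, the trifluoromethyl member's barrier less the cyanomethyl member's, goes from -2.9 kcal/mol to -3.1 kcal/mol: a move of 0.2 kcal/mol.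

Among 102 counted pairs that 130 reactions of the class form, the same change of level moves a barrier by 0.3 kcal/mol in the median and a pair's gap by 0.2 kcal/mol, sizes without sign; eight of ten gaps move by 0.4 kcal/mol or less; of the 80 pairs whose gap is called at M06-2X/def2-TZVP, the order at ωB97M-V/def2-TZVP is the same in 77, the reverse in none and too close to call in 3; this pair is one of those counted.

When a further pair of the class is taken up, take the gap at M06-2X/def2-TZVP as the estimate of the gap at ωB97M-V/def2-TZVP, usually to within 0.4 kcal/mol; a single barrier moves further, though by less than twice as much: 0.3 kcal/mol in the median against 0.2 kcal/mol; the 0.4 kcal/mol comes from the spread of the gaps' moves and says nothing of the error of either level.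

This pair's own move of the gap, 0.2 kcal/mol, lies within the 0.4 kcal/mol that covers eight cases of ten; the order of the two holds, with the trifluoromethyl member the lower at M06-2X/def2-TZVP as at ωB97M-V/def2-TZVP.

How often such an estimate holds was counted on some computed cases of the class; for further cases it may hold less often.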